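Could you walk me through `C[O:4][C@@H:7](O)[C@@H:1](N)[O:2]C>>C[O:4][C@@H:1](N)[C@@H:7](O)[O:2]C` and tell me what margin to keep on a barrier of this sort?

C7-O2 and C1-O4 have to form, and C7-O4 and C1-O2 have to break. Two carbon-oxygen bonds form and two carbon-oxygen bonds break: this step and the other members of its class, steps that start from one molecule, taken from two public data sets and computed anew, share this pattern of bonds. The class takes in which changing bonds share an atom and leaves out all else in a structure; in size the members go up to 9 non-hydrogen atoms.

Start with the reactant, an open chain in which two neighbouring carbons, C1 and C7, are bonded to each other. C7 carries a hydrogen, a hydroxyl group and the oxygen O4, and O4 carries a methyl group. C1 carries a hydrogen, an amino group and the oxygen O2, which bears a methyl group of its own. Both C1 and C7 are drawn as stereocentres, each with four different substituents. The molecule is neutral, and no atom in it is drawn with a formal charge. Seen by its groups, C7 is a carbon with two oxygens on it, and C1 is a carbon with one oxygen and one nitrogen. At the saddle point the reacting atoms form a ring of four atoms: C7, O2, C1 and O4. The product has the new bonds C7-O2 and C1-O4: C7 now bears the hydroxyl group and the methoxy group of O2, and C1 bears the amino group and the methoxy group of O4.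

B3LYP-D3(BJ)/def2-SVP, gas phase, for energies, geometries and harmonic frequencies alike; in this class one molecule passes through the saddle point, and both barriers count from the minimum at the reactant end of the path. At absolute zero the vibrations still hold energy, the zero-point energy; its change up to the saddle point corrects the electronic barrier. This step's barrier goes from 70.9 kcal/mol in electronic energy to 66.5 kcal/mol with zero-point energy: by -4.4 kcal/mol. Four in five of 127 counted steps of the class show a correction from -4.2 kcal/mol to -2.8 kcal/mol, median -3.4 kcal/mol; this step's correction lies under that range. With only the electronic barrier of a further step in hand: take off 3.4 kcal/mol, keep 0.8 kcal/mol as margin; at least four of five counted steps lay inside. Tried on this step: 70.9 kcal/mol with 3.4 kcal/mol taken off comes to 67.5 kcal/mol; the calculation gives 66.5 kcal/mol: 1.0 kcal/mol off, outside the margin.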